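I begin with the drawing: `c1ccc(nc1N(C)C)-[c:9]1ccc[c:7](NC(=O)Nc2ccc(cc2)Cl)[cH:4]1.[CH3:5]>>C1=C[C:7]([C@@H:4]([CH3:5])[C:9](c2nc(ccc2)N(C)C)=C1)NC(Nc1ccc(cc1)Cl)=O`. The forecaster thought of a methyl radical adding to a ring carbon of the central ring. The change drawn is an attack of a small carbon radical at a carbon of a six-membered aromatic ring. I read the structures next. The central ring has six members. C4 bears one hydrogen in the reactant. C7 carries the urea nitrogen. C9 carries the pyridine ring. One bond forms, C4-C5.

Now the reasoning, one step at a time. The forecaster reasoned that the new sigma bond should cost the ring its aromatic character. It reasoned that the strong bond should outweigh that cost, and that the transition state should be early. The forecaster judged the methyl radical to be nearly neutral in polarity. It concluded that the barrier would depend mostly on the cost of disrupting the ring. The forecaster expected the spin of the new radical to sit on C7 and C9. It expected the urea nitrogen to stabilise the spin at C7. It expected the pyridine ring to delocalise the spin at C9. The forecaster reasoned that both effects should reach partly into the transition state and should bring the barrier below that of plain benzene. The forecaster expected only a small penalty from the two groups flanking C4. Attraction between the methyl radical and the large substrate should also help, the forecaster thought. The forecaster concluded that the forming bond would remain long at the transition state. It committed to one number for the barrier and one for that bond.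

I turn to the calculation now. Barriers count from the separate molecules, as gas-phase electronic energy. OrbMol v2 (a neural network potential) produced energies and coordinates.

How high is the climb? For this addition I find a 6.2 kcal/mol barrier. The blind guess of 6.5 kcal/mol for the barrier proved 0.3 kcal/mol too high. The overall balance comes next, and I write down a reaction energy that comes to -21.0 kcal/mol between the separate, relaxed molecules of the two sides. The path was traced from a single starting conformer.

I take the two ring bonds at C4. I read C7-C4 at 1.39 Å at the reactant end and C9-C4 at 1.39 Å at the path's reactant end. Then I compare C7-C4 at 1.42 Å at the transition state and C9-C4 at 1.41 Å in the transition structure. Next come C7-C4 at 1.51 Å at the path's product end and C9-C4 at 1.50 Å at the path's product end. The new bond shows C4-C5 measuring 1.55 Å at the product end.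

One length remains, the one the forecaster named. For the bond that forms, I now read C4-C5 at 2.23 Å at the saddle. The forecast of 2.30 Å for C4-C5 was 0.07 Å too long. The potential approximates ωB97M-V with def2-TZVPD. To agree with DFT on similar steps, the energy of the separated reactants was raised by four tenths of a kcal/mol.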